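`C[C:9](C)=[CH:2][NH:5][C:3](=O)O`

Look with me at a ring of four atoms, C9, C2, N5 and C3: at the saddle point of this step the reacting atoms close up into exactly that ring. Where do these atoms sit at the start? In the reactant `C[C:9](C)=[CH:2][NH:5][C:3](=O)O` the nitrogen N5 carries the carboxyl carbon C3 and is joined to C2, and C2 is double-bonded to C9, the carbon with the two methyl groups. In the product `[H]/[N:5]=[CH:2]/[C:9](C)(C)[C:3](=O)O` the carboxyl group stands on C9.

What has to happen between the two drawings? C3-C9 forms, and N5-C3 breaks. Along with that, N5-C2 rises to a double bond, and C9-C2 drops to a single bond. The carboxyl group moves from the nitrogen to the carbon two atoms away, and the hydrogen stays on N5 throughout.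

Now you need an energy, and an energy always belongs to a level. The convention for what comes next: the level is B3LYP-D3(BJ)/def2-SVP in the gas phase and the energies are given in electronic energy, unless something else is named; a barrier is counted from the minimum at the reactant end of the path. The saddle point and the minima on both sides of it were optimised at this level, and every other level named below is a single point on those same geometries.

Two things are open. How high is the climb to the four-membered ring? And what does each change of level do to that number?

Take the shifts one at a time, starting with the level that stands nearest by name to the geometry's own. You find that, in electronic energy in the gas phase, the change from B3LYP-D3(BJ)/def2-SVP to B3LYP/def2-SVP//B3LYP-D3(BJ)/def2-SVP moves the barrier, counted from the minimum at the reactant end of the path, by 0.7 kcal/mol, which counts as about the same. What about the next level? Here, in electronic energy in the gas phase, the change from B3LYP-D3(BJ)/def2-SVP to M06-2X/def2-TZVP//B3LYP-D3(BJ)/def2-SVP raises the barrier, counted from the minimum at the reactant end of the path, by 2.5 kcal/mol. And for the remaining one, in electronic energy in the gas phase, the change from B3LYP-D3(BJ)/def2-SVP to ωB97M-V/def2-TZVP//B3LYP-D3(BJ)/def2-SVP moves the barrier, counted from the minimum at the reactant end of the path, by 0.7 kcal/mol, which counts as about the same.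

With the shifts in hand, you can read the barriers themselves in the same order of levels: on the geometries optimised at B3LYP-D3(BJ)/def2-SVP, the saddle point's and those of the minima on both sides, the barrier in electronic energy above the minimum at the reactant end of the path in the gas phase comes to 68.8 kcal/mol at B3LYP-D3(BJ)/def2-SVP, 69.5 kcal/mol at B3LYP/def2-SVP, 71.4 kcal/mol at M06-2X/def2-TZVP and 69.5 kcal/mol at ωB97M-V/def2-TZVP.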